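The question: how high is the barrier when one nitrone adds across four terminal alkynes that differ in a single group, and what else changes from member to member along with it?

In the nitrone `COC(=O)C[N+:3](=[CH2:9])[O-:4]`, C9 is a bare methylene end doubly bonded to N3. N3 carries the positive charge and also a methylene that leads to the methyl ester, and O4 carries the negative charge. In the alkyne `CCOC[C:2]#[CH:1]`, C1 is the terminal carbon with its one hydrogen, and C2 bears a methylene on which the ethoxy group stands.

The reaction as drawn for this member is `COC(=O)C[N+:3](=[CH2:9])[O-:4].CCOC[C:2]#[CH:1]>>CCOC[C:2]1=[CH:1][CH2:9][N:3](CC(=O)OC)[O:4]1`. Two bonds form, C9-C1 and O4-C2. C9-N3 drops to a single bond, and the triple bond C1-C2 becomes a double bond. The reacting atoms form a ring of five atoms at the transition state, and the product `CCOC[C:2]1=[CH:1][CH2:9][N:3](CC(=O)OC)[O:4]1` holds the ring of C9, C1, C2, O4 and N3.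

The nitrone is the same molecule in all four members. Only the group on the methylene next to C2 varies, and its first atom stands two bonds from C2 and three from C1, off the reacting atoms. The ethoxy member joins that methylene through an ether oxygen. The 3-furyl member `C#CCc1ccoc1` joins it through a ring carbon with two ring carbons as neighbours. The oxazol-2-yl member `C#CCc1ncco1` joins it through the ring carbon that lies between the ring nitrogen and the ring oxygen. The methoxycarbonyloxy member `C#CCOC(=O)OC` joins it through an oxygen that also bears a carbonyl group. By the atom on the methylene the members form two pairs: oxygen in ethoxy and methoxycarbonyloxy, ring carbon in 3-furyl and oxazol-2-yl.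

From the structures alone, the forecaster reasoned that the nitrone would be the electron-rich partner and that a poorer alkyne would ease the reaction. The barriers should then go with how hard each group pulls through the methylene. The forecaster reasoned that the carbonyl on its oxygen would make the methoxycarbonyloxy group withdraw hardest and give the lowest barrier. The forecaster judged that the oxazol-2-yl ring would come next, with its electron-poor carbon between two heteroatoms. The ordinary ether oxygen of the ethoxy group should be a milder acceptor and stand third. The forecaster expected that the electron-rich 3-furyl ring would pull weakest and carry the highest barrier.

Now to the calculation: unless something else is named, an energy here is an electronic energy at ωB97M-V/def2-TZVP on geometries from B3LYP-D3(BJ)/def2-SVP in the gas phase and a barrier is counted from the separated molecules.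

The blind forecast that the barriers would rise in the order the methoxycarbonyloxy member, the oxazol-2-yl member, the ethoxy member and the 3-furyl member does not hold: in rising order of the barrier in electronic energy above the separated molecules at ωB97M-V/def2-TZVP//B3LYP-D3(BJ)/def2-SVP in the gas phase: the methoxycarbonyloxy member, 5.4 kcal/mol; the 3-furyl member, 8.3 kcal/mol, and the oxazol-2-yl member, 9.1 kcal/mol, about the same; the ethoxy member, 10.2 kcal/mol. These four values span a range of 4.8 kcal/mol between the lowest and the highest value of the barrier in electronic energy above the separated molecules at ωB97M-V/def2-TZVP//B3LYP-D3(BJ)/def2-SVP in the gas phase in the series.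

Which other quantity moves from member to member? The reaction energy comes next. In rising order of the reaction energy in electronic energy between the separate, relaxed molecules of the two sides at ωB97M-V/def2-TZVP//B3LYP-D3(BJ)/def2-SVP in the gas phase: the methoxycarbonyloxy member, -57.5 kcal/mol, and the oxazol-2-yl member, -57.1 kcal/mol, and the 3-furyl member, -56.8 kcal/mol, about the same; the ethoxy member, -55.1 kcal/mol.

What do the two forming bonds look like at the saddle point? The optimised structures have lengths of 2.18 Å for C9-C1 and 2.21 Å for O4-C2 at the transition state of the ethoxy member, beside lengths of 2.15 Å for C9-C1 and 2.22 Å for O4-C2 at the transition state of the 3-furyl member. The remaining two carry lengths of 2.17 Å for C9-C1 and 2.18 Å for O4-C2 at the transition state of the oxazol-2-yl member, and lengths of 2.16 Å for C9-C1 and 2.19 Å for O4-C2 at the transition state of the methoxycarbonyloxy member.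

How far have these bonds come? Bond orders are Wiberg bond orders in the IAO basis, at B3LYP-D3(BJ)/def2-SVP. C9-C1 has made 34% of its change in bond order at the transition state of the ethoxy member, and O4-C2 has made 25% of its change in bond order. Then, C9-C1 has made 35% of its change in bond order at the transition state of the 3-furyl member, and O4-C2 has made 25% of its change in bond order. Next, C9-C1 has made 35% of its change in bond order at the transition state of the oxazol-2-yl member, and O4-C2 has made 26% of its change in bond order. Finally, C9-C1 has made 35% of its change in bond order at the transition state of the methoxycarbonyloxy member, and O4-C2 has made 25% of its change in bond order. On the place of the saddle point along the path, the transition state is early in all four members.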